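`N#Cc1ccc([C:4]2=[C:8](Cl)[C:3](=[O:5])[C:9](=[O:7])[O:2]2)cc1`

Straight from the drawing: the ring carries a chlorine on C8 and, on C4, a phenyl ring with a cyano group para to the attachment point: `N#Cc1ccc([C:4]2=[C:8](Cl)[C:3](=[O:5])[C:9](=[O:7])[O:2]2)cc1>>N#Cc1ccc([C:4]([C:8](Cl)=[C:3]=[O:5])=[O:2])cc1.[C-:9]#[O+:7]`. The step drawn here, read from left to right, is a loss of carbon monoxide from a furan-2,3-dione to an alpha-oxoketene. The reactant's heterocycle has five ring atoms, one of them oxygen. O2 is bonded to C4 and C9, C4 is double-bonded to C8, and C8 is bonded to C3, which is bonded to C9. C3 carries O5 as a ketone carbonyl. The carbonyl at C9, with O7 on it, belongs to a cyclic ester through O2. Both bonds that break end at C9: O2-C9 breaks and C9-C3 breaks. No bond forms between atoms that were apart in the reactant. C9 and O7 come away as a separate diatomic molecule, and C9-O7 rises to a triple bond, drawn with a formal negative charge on C9 and a formal positive charge on O7. In the remaining fragment the ring is gone and the chain is open. O2-C4 rises to a double bond, and C4 becomes a ketone carbon attached to the aryl ring. C8-C4 drops to a single bond. C3-C8 rises to a double bond, giving C3 two double bonds, one to C8 and one to O5: this is the ketene unit. In the product C8 stands between the ketone carbon C4 and the ketene carbon C3. The structures are the gas-phase ones throughout, and a solvent model is laid on them in single-point calculations; every barrier is taken from the reactant at its lowest located minimum; all barriers rest on electronic energies from B3LYP-D3(BJ)/def2-SVP. For this step the calculation gives a barrier of 34.4 kcal/mol in the gas phase and of 37.1 kcal/mol in a conductor-like polarizable continuum model of acetonitrile: a change of +2.7 kcal/mol. Taking the 368 counted steps of the class together, the same change of medium shifts the barrier by +3.1 kcal/mol in the median, and by +1.8 kcal/mol to +3.7 kcal/mol in eight of ten; this step, itself counted, lies within that span. Where a further step of this class comes in, add 3.1 kcal/mol to the value in the gas phase, and the result estimates that step's barrier in the conductor-like model of acetonitrile, in most cases within 1.3 kcal/mol, the farthest that the span runs from its median; the margin takes up the spread of the shift: how near a continuum model comes to a real solvent is another matter. With this step's own numbers the rule reads 34.4 kcal/mol plus 3.1 kcal/mol, or 37.5 kcal/mol; the barrier computed in the conductor-like model of acetonitrile is 37.1 kcal/mol; the two lie 0.4 kcal/mol apart, inside the margin; the barrier in the gas phase, left as it is, lies 2.7 kcal/mol from the value computed in the conductor-like model of acetonitrile.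

How often such an estimate holds was counted on some computed cases of the class; for further cases it may hold less often.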